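Notes to self, the pair as drawn: `Fc1ccccc1[CH2:4][CH2:9][O:6][CH:8]=[O:7]>>[OH:7][CH:8]=[O:6].Fc1ccccc1[CH:4]=[CH2:9]` and `COC(=O)c1ccc([CH2:4][CH2:9][O:6][CH:8]=[O:7])cc1>>COC(=O)c1ccc([CH:4]=[CH2:9])cc1.[O:6]=[CH:8][OH:7]`.

The two reactions shown share their class: either one, taken from left to right as drawn, is an ester pyrolysis (syn elimination of an acid from a carboxylic or carbonic ester).

The single change between the two: the 2-fluorophenyl member has a 2-fluorophenyl group on C4, and the 4-(methoxycarbonyl)phenyl member has a 4-(methoxycarbonyl)phenyl group there.

Left-hand side of each reaction: one molecule, a formate ester. C4 carries the aryl group and H4 and is bonded to C9. C9 is bonded to O6, O6 to C8, and C8 carries O7 as its carbonyl oxygen.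

Right-hand side of each reaction: two molecules. One is formic acid, built from C8, O6, O7 and H4. The other is an alkene with C4 and C9 as its alkene carbons, and it keeps the aryl group.

Bonds: H4-O7 forms. H4-C4 breaks and C9-O6 breaks. C4-C9 rises to a double bond, O6-C8 rises to a double bond, and C8-O7 drops to a single bond.

Where the changed group stands: the aryl group is bonded directly to C4 on both sides, so it sits on an atom whose bonds change. On the right it is on the alkene product. In the 2-fluorophenyl member the fluorine is on the ring carbon next to the ring carbon bonded to C4. In the 4-(methoxycarbonyl)phenyl member the methoxycarbonyl group is on the ring carbon opposite that one.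

Right-hand side less left-hand side, taken between the separate, relaxed molecules of the two sides: that is either member's reaction energy; neither the kind of energy nor the medium changes: each number is an electronic reaction energy in the gas phase; lower means more negative or less positive, and a lower member is named only where the two differ by more than 1.0 kcal/mol; at neither level is a structure relaxed again: reactants and products stand as optimised at B3LYP-D3(BJ)/def2-SVP.

The 2-fluorophenyl member has a reaction energy of 18.8 kcal/mol at B3LYP-D3(BJ)/def2-SVP, the 4-(methoxycarbonyl)phenyl member one of 17.5 kcal/mol: the 4-(methoxycarbonyl)phenyl member is lower in reaction energy by 1.3 kcal/mol.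

The reaction energies at B3LYP-D3(BJ)/def2-TZVP are 14.0 kcal/mol (the 2-fluorophenyl member) and 12.7 kcal/mol (the 4-(methoxycarbonyl)phenyl member): the 4-(methoxycarbonyl)phenyl member is lower in reaction energy by 1.3 kcal/mol.

On paper, the 4-(methoxycarbonyl)phenyl member's reaction forwards and the 2-fluorophenyl member's backwards add up to an exchange, whose energy is the 4-(methoxycarbonyl)phenyl member's reaction energy less the 2-fluorophenyl member's.

As the level changes, the 2-fluorophenyl member's reaction energy shifts by -4.8 kcal/mol, the 4-(methoxycarbonyl)phenyl member's by -4.8 kcal/mol; the difference is -1.3 kcal/mol both times: unchanged to the tenth.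

For this class the count runs over 204 pairs, which draw on 220 reactions: a pair's difference changes by a median of 0.5 kcal/mol, against 5.1 kcal/mol for a reaction energy alone, both as sizes; in eight pairs out of ten the change is 0.9 kcal/mol or less; a lower member is named at B3LYP-D3(BJ)/def2-SVP in 128 pairs; at B3LYP-D3(BJ)/def2-TZVP that member stays lower in 114, gives way in none, and the call is too close in 14; this pair is one of the pairs counted for the class.

If a pair is a new one of this class, take the difference at B3LYP-D3(BJ)/def2-TZVP to be its value at B3LYP-D3(BJ)/def2-SVP: within 0.9 kcal/mol of that value eight times out of ten; of the 128 ranked pairs the ranking survives in 114; single reaction energies are shifted at least twice as much, 5.1 kcal/mol against 0.5 kcal/mol in the median; agreement between the two settings is counted; the accuracy of either level is a separate matter.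

In this pair the difference is the same to the tenth at both settings, within the rule's 0.9 kcal/mol; at B3LYP-D3(BJ)/def2-SVP as at B3LYP-D3(BJ)/def2-TZVP, the lower reaction energy belongs to the 4-(methoxycarbonyl)phenyl member.

How often such an estimate holds was counted on some computed cases of the class; for further cases it may hold less often.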